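The forecaster saw only the structures, the bonds that change, the level and the medium, and it saw no number of the calculation. Start with the drawing: `o1c(=O)n(c2C[N:8](CCc21)C)C(NCCCCc1ccccc1)=O.[CH3:3][Br:1]>>[CH3:3][N+:8]1(C)CCc2c(C1)n(c(o2)=O)C(=O)NCCCCc1ccccc1.[Br-:1]`. The change drawn is a substitution of halide by a tertiary amine. The substrate carries N8 in a six-membered ring, with a methyl group on it, and that ring is fused to a five-membered ring. The bromomethane carries Br1 on C3. N8-C3 forms and C3-Br1 breaks. Two neutral reactants stand on the left; on the right stand a cation, with a formal plus charge on N8, and the bromide anion.

The forecaster reasoned that N8 would attack C3 from the back and that bromide would leave. It reasoned that two neutral molecules becoming a cation and an anion would pay for that separation of charge only through the attraction inside the growing ion pair. The forecaster argued that the step should be activated. The forecaster judged that the lone pair on N8 should be fairly accessible and that the methyl carbon C3 should be an easy target. It thought that the fused ring with its carbamoyl substituent should dull N8 only slightly. The forecaster reasoned that joining two molecules into one should add a free-energy cost on top of the electronic barrier of a small tertiary amine. The forecaster concluded that this sum should be the free-energy barrier. The forecaster pictured C3-Br1 stretched well beyond a normal carbon-bromine length at the saddle point. The forecaster expected N8-C3 to stand longer than a finished ammonium bond.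

Now the calculation. The origin of both geometries and energies is OrbMol v2 (a neural network potential). The scale is gas-phase free energy (low modes after Grimme, 298 K, 1 atm), from the separate molecules, unless said otherwise. For the step as drawn the calculation gives a barrier that comes to 37.5 kcal/mol. The blind forecast of 26.0 kcal/mol for the barrier was 11.5 kcal/mol too low. The path started from one initial conformer.

Next, the geometry of the saddle point. The three reacting atoms stand with N8-C3-Br1 at 178° at the saddle. Bond orders (Wiberg) and charges come from GFN2-xTB. The two changing bonds show an N8-C3 bond order of 0.39 at the transition state and a C3-Br1 bond order of 0.55.

Now the lengths, atom pair by atom pair. Between N8 and C3 the computed geometries have N8-C3 measuring 1.50 Å at the end of the path and N8-C3 at 1.92 Å in the transition structure. The forecast of 2.03 Å for N8-C3 was 0.11 Å too long. On the other side of C3 the optimised structures have a C3-Br1 separation of 1.94 Å at the path's reactant end and C3-Br1 at 2.49 Å in the transition structure. The guess of 2.46 Å for C3-Br1 turned out 0.03 Å too short. The potential imitates ωB97M-V/def2-TZVPD.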